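Let us start with what is drawn on the board. The first molecule, `Cl[C:4]1=[CH:6]C[CH:3]=[CH:7]1`, is a five-membered ring with two double bonds, and its chlorine sits on C4, next to the ring end C6. The other end of that four-carbon unit is C3, joined to C7. The second molecule, `O=C/[CH:9]=[CH:1]/Cl`, has one carbon-carbon double bond, C1-C9. C9 bears the aldehyde group and C1 bears a chlorine. In the product `O=C[C@@H:9]1[C@@H:3]2C[C@@H:6]([C:4](Cl)=[CH:7]2)[C@H:1]1Cl` the bond C6-C1 forms and the bond C3-C9 forms. C4-C7 rises to a double bond. C6-C4 drops to a single bond, and so do C7-C3 and C1-C9. The reacting atoms make a ring of six at the transition state, and the path we look at is the exo one with the enal s-cis.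

What would one say about the energies from the structures alone? The forecaster reasoned that the aldehyde group on C9 makes the alkene a good partner for the diene. It thought that the chlorine on C1 adds hardly any activation, and that the chlorine on C4 takes a trace of electron richness away from the diene. From this it expected a barrier as for a moderately activated cycloaddition of a cyclopentadiene. For the reaction energy the forecaster argued that two pi bonds are traded for two sigma bonds, so it expected a strong release of energy.

Now we need a convention for our energies: barriers are counted from the separated molecules; unless something else is named they are given in electronic energy, in the gas phase, at ωB97M-V/def2-TZVP//B3LYP-D3(BJ)/def2-SVP. For this saddle point we get a barrier in electronic energy above the separated molecules at ωB97M-V/def2-TZVP//B3LYP-D3(BJ)/def2-SVP in the gas phase that comes to 14.8 kcal/mol. On the height of the climb, the blind forecast of 16.5 kcal/mol for the barrier in electronic energy above the separated molecules at ωB97M-V/def2-TZVP//B3LYP-D3(BJ)/def2-SVP in the gas phase came out 1.7 kcal/mol too high, which counts as a hit. Between the two sides of the equation we find a reaction energy of -30.4 kcal/mol in electronic energy between the separate, relaxed molecules of the two sides at ωB97M-V/def2-TZVP//B3LYP-D3(BJ)/def2-SVP in the gas phase. The blind forecast of -32.0 kcal/mol for the reaction energy in electronic energy between the separate, relaxed molecules of the two sides at ωB97M-V/def2-TZVP//B3LYP-D3(BJ)/def2-SVP in the gas phase came out 1.6 kcal/mol too low, which counts as a hit.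

The same saddle point can carry other numbers, and we walk through them one kind of energy at a time. As a start, going from electronic energy to electronic energy with zero-point energy at B3LYP-D3(BJ)/def2-SVP in the gas phase raises the barrier, counted from the separated molecules, by 2.0 kcal/mol. With the thermal terms in, the computed value is a barrier in enthalpy above the separated molecules at ωB97M-V/def2-TZVP//B3LYP-D3(BJ)/def2-SVP in the gas phase that comes to 16.0 kcal/mol. The next kind is the free energy, and here going from electronic energy to free energy (harmonic, 1 atm) at B3LYP-D3(BJ)/def2-SVP in the gas phase raises the barrier, counted from the separated molecules, by 15.5 kcal/mol. That leaves us with a barrier in free energy (harmonic, 1 atm) above the separated molecules at ωB97M-V/def2-TZVP//B3LYP-D3(BJ)/def2-SVP in the gas phase that comes to 30.3 kcal/mol.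

Then the soft vibrations. In the treatment after Grimme, each vibration's entropy is placed between that of a harmonic oscillator and that of a free rotor, closer to the rotor the softer the vibration is, while zero-point energy and enthalpy stay harmonic. Treated this way, the step has a barrier in free energy (low modes after Grimme, 1 atm) above the separated molecules at ωB97M-V/def2-TZVP//B3LYP-D3(BJ)/def2-SVP in the gas phase that comes to 30.6 kcal/mol.

What remains is the standard state. In the harmonic treatment the calculation yields a barrier in free energy (harmonic, 1 M) above the separated molecules at ωB97M-V/def2-TZVP//B3LYP-D3(BJ)/def2-SVP in the gas phase that comes to 28.4 kcal/mol. With the soft modes handled after Grimme we write down a barrier in free energy (low modes after Grimme, 1 M) above the separated molecules at ωB97M-V/def2-TZVP//B3LYP-D3(BJ)/def2-SVP in the gas phase that comes to 28.7 kcal/mol.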